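`[CH:8]#[N+:5][NH-:3].COC[CH:1]=[CH2:2]`

Read as drawn, the reacting carbons and N3 bear hydrogens, and the one group beyond hydrogen, a methoxymethyl group, stands on C1: `[CH:8]#[N+:5][NH-:3].COC[CH:1]=[CH2:2]>>COC[C@H:1]1[CH:8]=[N:5][NH:3][CH2:2]1`. As drawn, from left to right, this step is a 1,3-dipolar cycloaddition of a nitrile imine to an alkene.

One molecule, `[CH:8]#[N+:5][NH-:3]`, is a chain of three heavy atoms: C8, N5 and N3. C8 carries one hydrogen and is joined to N5 by a triple bond. N5 carries no hydrogen and bears the formal positive charge. N3, joined to N5 by a single bond, carries one hydrogen and bears the formal negative charge, so the molecule is neutral overall, with its two charges on neighbouring nitrogen atoms.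

The other molecule, `[CH2:2]=[CH:1]COC`, has a carbon-carbon double bond between C1 and C2. C2 is a methylene end with two hydrogens. C1 carries one hydrogen and the methoxymethyl group, in which a methylene carbon joins C1 to the ether oxygen, and that oxygen bears a methyl group. This oxygen is attached to no reacting atom.

The two ends of the chain are the atoms that bond to the alkene. Two bonds form: C8-C1, between the carbon end of the chain and the substituted alkene carbon, and N3-C2, between the nitrogen end of the chain and the methylene end. C1-C2 drops to a single bond. C8-N5, drawn triple in the reactant, is drawn double in the product.

The product, `COC[C@H:1]1[CH:8]=[N:5][NH:3][CH2:2]1`, is new in its five-membered ring of C1, C8, N5, N3 and C2, and it is drawn with no formal charges. N3 still bears its hydrogen. C1 now carries four different substituents and is drawn with a defined configuration.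

Counted from the separated molecules; in this class two molecules meet at the saddle point; all at B3LYP-D3(BJ)/def2-SVP, geometries and harmonic frequencies too, as ideal gases at 298.15 K and 1 atm each. From electronic to Gibbs free energy a barrier adds three changes: zero-point energy, thermal enthalpy, and entropy times minus the temperature. This reaction's barrier: 3.6 kcal/mol in electronic energy, 16.6 kcal/mol in free energy; the correction is +13.0 kcal/mol. Two molecules become one unit at the saddle point, so free motion turns into vibration: the entropy term alone comes to +12.3 kcal/mol. In the 176 reactions counted for this class the median correction is +13.2 kcal/mol, four in five from +12.5 kcal/mol to +14.3 kcal/mol; here it lies inside that range. A margin of 1.1 kcal/mol around the electronic barrier plus 13.2 kcal/mol took in at least four in five of these reactions: keep it for a further reaction. 3.6 kcal/mol plus 13.2 kcal/mol makes 16.8 kcal/mol; computed: 16.6 kcal/mol; the gap, 0.2 kcal/mol, lies inside the margin.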